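Start with what the drawing alone can vouch for. The isopropyl member runs `CC(C)/[CH:7]=[N+:6](/C)[CH2-:4].CC[C:1]#[CH:5]>>CC[C:1]1=[CH:5][C@H:7](C(C)C)[N:6](C)[CH2:4]1`: an ylide with a methyl on N6 and a bare methylene at C4 adds across the triple bond of `[CH:5]#[C:1]CC`, whose ethyl group sits on C1. Here C7 carries the isopropyl group. The acetyl member starts from `[CH2-:4]/[N+:6](C)=[CH:7]\[C:2](C)=O`, with an acetyl group on that same carbon and the alkyne identical. Two bonds form, C7-C5 and C4-C1, and the varied group stands on C7, an atom that gains one of them.

What should such a change do? The forecaster reasoned that the acetyl carbonyl would take up negative charge of the dipole and stabilize the starting ylide. The forecaster argued that a stabilized dipole would lose reactivity toward an alkyne bearing only an alkyl group. The forecaster expected the isopropyl group to leave the ylide unstabilized and very reactive. The forecaster concluded that the isopropyl member would have the lower barrier, and it guessed a definite gap between the two.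

How high are the two barriers? What follows is electronic energy at ωB97M-V/def2-TZVP on geometries from B3LYP-D3(BJ)/def2-SVP in the gas phase, with each barrier counted from the separated molecules, wherever nothing else is named. The blind forecast that the isopropyl member would have the lower barrier holds: the barrier in electronic energy above the separated molecules at ωB97M-V/def2-TZVP//B3LYP-D3(BJ)/def2-SVP in the gas phase for the acetyl member, 7.5 kcal/mol, is higher than that for the isopropyl member, 1.5 kcal/mol. As for the size of the gap, the blind forecast of 3.0 kcal/mol for the gap by which the isopropyl member would lie below the other, both barriers taken in electronic energy above the separated molecules at ωB97M-V/def2-TZVP//B3LYP-D3(BJ)/def2-SVP in the gas phase, came out 3.0 kcal/mol too small. Stated from one member to the other, the barrier in electronic energy above the separated molecules at ωB97M-V/def2-TZVP//B3LYP-D3(BJ)/def2-SVP in the gas phase of the isopropyl member lies 6.0 kcal/mol below that of the acetyl member.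

A pair of barriers says nothing yet about the bonds. The group stands on C7. The next bond to ask about is C7-C5, the one that C7 itself forms with the terminal alkyne carbon. Bond orders are Wiberg bond orders in the IAO basis, at B3LYP-D3(BJ)/def2-SVP. How far has that bond come? The share of its change in bond order that C7-C5 has made at the transition state of the acetyl member, 21%, and that at the transition state of the isopropyl member, 19%, are about the same.

And what of C4-C1, at the opposite end of the dipole, where the methylene carbon meets the carbon bearing the ethyl group? The share of its change in bond order that C4-C1 has made at the transition state of the isopropyl member, 19%, is smaller than that at the transition state of the acetyl member, 28%.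

How evenly do the two forming bonds change? Within the isopropyl member, C4-C1 and C7-C5 are about equally far along at the transition state of the isopropyl member. Across the pair, the synchronicity at the transition state of the isopropyl member, 0.99, is larger than that at the transition state of the acetyl member, 0.84.

And how far has each transition state come overall? On average the two forming bonds stand at 19% of their change in bond order at the transition state of the isopropyl member, and on average the two forming bonds stand at 24% of their change in bond order at the transition state of the acetyl member. The transition state is early in both members.

Where does the step end? The reaction energy in electronic energy between the separate, relaxed molecules of the two sides at ωB97M-V/def2-TZVP//B3LYP-D3(BJ)/def2-SVP in the gas phase for the isopropyl member, -86.8 kcal/mol, is lower than that for the acetyl member, -71.0 kcal/mol.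

One check remains, on the functional that supplied the geometries: the barrier in electronic energy above the separated molecules at B3LYP-D3(BJ)/def2-SVP in the gas phase for the isopropyl member, -1.0 kcal/mol, is lower than that for the acetyl member, 4.4 kcal/mol.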